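In `c1ccc([C:2]2=[N:5][C@@H:3](c3ccco3)[CH2:4]2)cc1>>c1ccc([C:2](/[N:5]=[CH:3]/c2ccco2)=[CH2:4])cc1`, a phenyl group sits on C2 and a furan ring on C3, attached there through the furan carbon next to the ring oxygen. C3 also carries one hydrogen and is a stereocentre as drawn, C4 is a methylene group joined to both C2 and C3, and N5 bears no substituent. The reactant is a four-membered ring of three carbons and one nitrogen, holding one carbon-nitrogen double bond. That double bond runs between C2 and N5, and a single bond joins N5 to C3.

The reaction opens this ring. C4-C3 breaks, and no new connection between atoms forms; the change elsewhere lies in the bonds that remain. C2-N5 drops to a single bond, N5-C3 rises to a double bond, and C4-C2 rises to a double bond. The product is an open chain with N5 between two carbons, carrying a double bond to C3 and a single bond to C2. C4 is now a terminal methylene end, the stereocentre at C3 is gone, and N5-C3 is drawn in the (E) form.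

Of this reaction's class 32 reactions are computed by us and summarised on a card (the numbers of one class's reactions, counted together); each is, as drawn, a four-electron ring opening of a 1-azetine; without exception they start from a 1-azetine with a methoxy, phenyl or trifluoromethyl group at position 2 and an aryl or hetaryl group at position 4; of each the card counts the path that forms the new carbon-nitrogen double bond in the (E) form. A barrier counts from the minimum at the reactant end of the path; all energies are electronic, at ωB97M-V/def2-TZVP//B3LYP-D3(BJ)/def2-SVP in the gas phase. The card's barriers have a median of 31.5 kcal/mol; eight of ten lie between 30.4 kcal/mol and 34.4 kcal/mol. The card's test on itself: each member is left out in turn and given the median of the others; the mean absolute error is 1.6 kcal/mol, and 69% of the estimates lie within two kcal/mol. The estimate for this reaction is 31.7 kcal/mol: the median of the members beside it. Calculated, this reaction's barrier is 30.9 kcal/mol. This reaction's barrier falls inside the span of eight of ten of the card's barriers. By 0.8 kcal/mol the estimate is too high: a miss smaller than the card's mean error, 1.6 kcal/mol. At the saddle point, the card has C4-C3 between 2.09 Å and 2.16 Å in eight of ten reactions and estimates 2.10 Å; calculated: 2.10 Å.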